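We start with the step as drawn on the board: `[CH3:4][OH:7].C/[N:3]=[CH:6]/CCc1ccccc1>>[CH2:4]=[O:7].C[NH:3][CH2:6]CCc1ccccc1`. On the left, C4 carries three hydrogens, one of them H4, and the oxygen O7, and O7 carries H7. In the partner, N3 holds a methyl group and a double bond to C6, and C6 holds one hydrogen and a two-carbon chain that ends in a phenyl ring. The step drawn here, read from left to right, is an uncatalysed transfer of two hydrogens from an alcohol to an imine. Reading across the arrow, H4 moves from C4 to C6 and H7 moves from O7 to N3. So H4-C6 forms, H7-N3 forms, H4-C4 breaks and O7-H7 breaks. C4-O7 rises to a double bond and C6-N3 drops to a single bond. On the right stand `C=O` and `CNCCCc1ccccc1`.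

How high does the saddle point between these two sides stand? When we say the barrier, which number do we mean, and how far does it move with the kind of energy, the level and the medium? We need a convention before any number. Unless something else is named, an energy here is an electronic energy at ωB97M-V/def2-TZVP on geometries from B3LYP-D3(BJ)/def2-SVP in the gas phase, and a barrier is counted from the separated molecules. Our reference for this saddle point is a barrier in electronic energy above the separated molecules at ωB97M-V/def2-TZVP//B3LYP-D3(BJ)/def2-SVP in the gas phase that comes to 28.8 kcal/mol.

Now we walk through the kinds of energy on this same saddle point. With zero-point energy included, the calculation has a barrier in electronic energy with zero-point energy above the separated molecules at ωB97M-V/def2-TZVP//B3LYP-D3(BJ)/def2-SVP in the gas phase that comes to 27.6 kcal/mol. Enthalpy comes next, as a barrier in enthalpy above the separated molecules at ωB97M-V/def2-TZVP//B3LYP-D3(BJ)/def2-SVP in the gas phase that comes to 26.5 kcal/mol. The free energy of activation is the gap in Gibbs energy between the saddle point and the reactants in their standard state. The first free-energy entry on the board is a barrier in free energy (harmonic, 1 atm) above the separated molecules at ωB97M-V/def2-TZVP//B3LYP-D3(BJ)/def2-SVP in the gas phase that comes to 39.8 kcal/mol. Beside it stands a barrier in free energy (low modes after Grimme, 1 atm) above the separated molecules at ωB97M-V/def2-TZVP//B3LYP-D3(BJ)/def2-SVP in the gas phase that comes to 40.0 kcal/mol. Changing the standard state brings us to a barrier in free energy (harmonic, 1 M) above the separated molecules at ωB97M-V/def2-TZVP//B3LYP-D3(BJ)/def2-SVP in the gas phase that comes to 37.9 kcal/mol. Its partner on the board is a barrier in free energy (low modes after Grimme, 1 M) above the separated molecules at ωB97M-V/def2-TZVP//B3LYP-D3(BJ)/def2-SVP in the gas phase that comes to 38.1 kcal/mol.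

Now we keep the geometries and change the method. With the saddle point and the minima on both sides kept as optimised at B3LYP-D3(BJ)/def2-SVP, the barrier in electronic energy above the separated molecules in the gas phase comes to 18.4 kcal/mol at B3LYP-D3(BJ)/def2-SVP, 20.6 kcal/mol at B3LYP-D3(BJ)/6-31G(d), 26.1 kcal/mol at M06-2X/6-31G(d), 21.6 kcal/mol at PBE0-D3(BJ)/def2-TZVP and 28.8 kcal/mol at ωB97M-V/def2-TZVP. Taking the levels one by one, set against B3LYP-D3(BJ)/def2-SVP, B3LYP-D3(BJ)/6-31G(d)//B3LYP-D3(BJ)/def2-SVP raises the barrier, counted from the separated molecules, by 2.3 kcal/mol, both in electronic energy in the gas phase. Moving along the row, set against B3LYP-D3(BJ)/def2-SVP, M06-2X/6-31G(d)//B3LYP-D3(BJ)/def2-SVP raises the barrier, counted from the separated molecules, by 7.7 kcal/mol, both in electronic energy in the gas phase. At the end of the row, set against B3LYP-D3(BJ)/def2-SVP, PBE0-D3(BJ)/def2-TZVP//B3LYP-D3(BJ)/def2-SVP raises the barrier, counted from the separated molecules, by 3.2 kcal/mol, both in electronic energy in the gas phase.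

One more question: how far does a continuum around the molecules move the barrier? Going from the gas phase to the SMD (solvation model based on density) continuum model of acetonitrile at B3LYP-D3(BJ)/def2-SVP, in electronic energy, moves the barrier, counted from the separated molecules, by 0.6 kcal/mol, which counts as about the same. In turn, going from the gas phase to a conductor-like polarizable continuum model of toluene at B3LYP-D3(BJ)/def2-SVP, in electronic energy, moves the barrier, counted from the separated molecules, by 0.7 kcal/mol, which counts as about the same. And finally, going from the gas phase to the SMD (solvation model based on density) continuum model of toluene at B3LYP-D3(BJ)/def2-SVP, in electronic energy, moves the barrier, counted from the separated molecules, by 0.2 kcal/mol, which counts as about the same.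

Where does the step lead? The path has a reaction energy of 7.8 kcal/mol in electronic energy between the minima at the two ends of the path at B3LYP-D3(BJ)/def2-SVP in the gas phase. The step ends with a reaction energy of 6.7 kcal/mol in electronic energy between the minima at the two ends of the path at ωB97M-V/def2-TZVP//B3LYP-D3(BJ)/def2-SVP in the gas phase.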